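`C/[N+:7]([O-:8])=[N:5]/C(F)(F)F.CO[C:3]#[CH:9]`

Bonds to make: N5-C9 and O8-C3. Nothing drawn is lost outright, but N5-N7 drops to a single bond, and C9-C3 goes from triple to double. N7-O8 is drawn as a single bond on both sides, so I give it no word of change here. The whole step: `C/[N+:7]([O-:8])=[N:5]/C(F)(F)F.CO[C:3]#[CH:9]>>CO[C:3]1=[CH:9][N:5](C(F)(F)F)[N:7](C)[O:8]1`.

Who is who, for my later self: in `C/[N+:7]([O-:8])=[N:5]/C(F)(F)F`, N7 carries the methyl group and the formal positive charge, O8 carries the formal negative charge, and N5 carries the trifluoromethyl group. In `CO[C:3]#[CH:9]`, C3 carries the methoxy group and C9 its hydrogen. C9 goes to N5 and C3 goes to O8, so a ring closes. The product `CO[C:3]1=[CH:9][N:5](C(F)(F)F)[N:7](C)[O:8]1` is drawn with a ring of five atoms, C3, C9, N5, N7 and O8, and with no formal charges.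

At the saddle point the reacting atoms form a ring of five atoms. That saddle point and the minima on both sides were optimised at B3LYP-D3(BJ)/def2-SVP; every other level here is a single point on those geometries.

Open questions to keep in mind. How high is the barrier at the geometry's own level? How far from that number does it sit at PBE0-D3(BJ)/def2-SVP, and how far at ωB97X-D/6-311+G(d,p)? And what reaction energy does each of the three levels give?

Before any energy: what follows is electronic energy at B3LYP-D3(BJ)/def2-SVP in the gas phase wherever nothing else is named, with each barrier counted from the separated molecules.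

Shifts come ahead of the barriers in these notes. Same basis set, another functional: going from B3LYP-D3(BJ)/def2-SVP to PBE0-D3(BJ)/def2-SVP//B3LYP-D3(BJ)/def2-SVP, in electronic energy in the gas phase, moves the barrier, counted from the separated molecules, by 0.1 kcal/mol, which counts as about the same. Another functional and another basis set in one go: going from B3LYP-D3(BJ)/def2-SVP to ωB97X-D/6-311+G(d,p)//B3LYP-D3(BJ)/def2-SVP, in electronic energy in the gas phase, raises the barrier, counted from the separated molecules, by 7.7 kcal/mol.

Now the barriers themselves, level by level. With the saddle point and the minima on both sides kept as optimised at B3LYP-D3(BJ)/def2-SVP, the barrier in electronic energy above the separated molecules in the gas phase comes to 16.1 kcal/mol at B3LYP-D3(BJ)/def2-SVP, 16.0 kcal/mol at PBE0-D3(BJ)/def2-SVP and 23.8 kcal/mol at ωB97X-D/6-311+G(d,p).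

Then the other end of the step, the product side. The calculation arrives at a reaction energy of -48.3 kcal/mol in electronic energy between the separate, relaxed molecules of the two sides at B3LYP-D3(BJ)/def2-SVP in the gas phase. Next comes a reaction energy of -54.8 kcal/mol in electronic energy between the separate, relaxed molecules of the two sides at PBE0-D3(BJ)/def2-SVP//B3LYP-D3(BJ)/def2-SVP in the gas phase. The third entry for my notes is a reaction energy of -46.8 kcal/mol in electronic energy between the separate, relaxed molecules of the two sides at ωB97X-D/6-311+G(d,p)//B3LYP-D3(BJ)/def2-SVP in the gas phase.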